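Look at the structures as drawn and tell me what you see. You have two ketenes, `C[CH:7]=[C:5]=O` and `O=[C:5]=[CH:7]F`, and each meets the same aldehyde, `[O:6]=[CH:1]c1ccccc1Cl`, which has a chlorine ortho to its carbonyl group. Where does the difference sit? On C7, the end carbon of the ketene: a methyl group in one member, a fluorine in the other. The group stands directly on an atom that gains a bond. What has to happen? C7-C1 forms and C5-O6 forms, while C7-C5 and C1-O6 each drop to a single bond. The product, `C[C@@H]1C(=O)O[C@H]1c1ccccc1Cl`, carries a four-membered ring.

What would you expect from the structures alone? The forecaster reasoned that fluorine would pull electron density away from C5 and make it a better acceptor for O6. It reasoned that a methyl group would do the opposite and blunt C5 as an electrophilic site. The forecaster expected the fluoro ketene to have the lower barrier, and it guessed a size for the gap. Barriers are counted from the separated molecules; unless something else is named they are given in electronic energy, in the gas phase, at ωB97M-V/def2-TZVP//B3LYP-D3(BJ)/def2-SVP. Take the direction of the effect. The blind forecast that the fluoro member would have the lower barrier holds: the barrier in electronic energy above the separated molecules at ωB97M-V/def2-TZVP//B3LYP-D3(BJ)/def2-SVP in the gas phase for the fluoro member, 10.0 kcal/mol, is lower than that for the methyl member, 21.6 kcal/mol. And how far apart do the two members stand? In the calculation, the barrier in electronic energy above the separated molecules at ωB97M-V/def2-TZVP//B3LYP-D3(BJ)/def2-SVP in the gas phase of the methyl member lies 11.6 kcal/mol above that of the fluoro member. The blind forecast of 4.0 kcal/mol for the gap by which the fluoro member would lie below the other, both barriers taken in electronic energy above the separated molecules at ωB97M-V/def2-TZVP//B3LYP-D3(BJ)/def2-SVP in the gas phase, came out 7.6 kcal/mol too small.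

Now open up each transition state, and you can go through it atom by atom. Charges are IAO charges and bond orders are Wiberg bond orders in the IAO basis, at B3LYP-D3(BJ)/def2-SVP. Start at C7, the atom that carries the group: the charge on C7 at the transition state of the methyl member, -0.28 e, is more negative than that at the transition state of the fluoro member, -0.04 e. Beside it stands C5, where the charge on C5 at the transition state of the fluoro member, 0.40 e, is more negative than that at the transition state of the methyl member, 0.43 e. Across the forming ring, O6 carries -0.32 e on O6 at the transition state of the methyl member against -0.34 e on O6 at the transition state of the fluoro member. And what about C1, and how evenly the bonds change? The two members are about the same in the charge on C1 and the synchronicity, all at the transition state.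

Turn to the forming bonds, C7-C1 and C5-O6. C5-O6 is further along than C7-C1 at the transition state of the methyl member, and the transition state of the methyl member is central. For the other member, the transition state of the fluoro member is early. Where does the step end for each? The reaction energy in electronic energy between the separate, relaxed molecules of the two sides at ωB97M-V/def2-TZVP//B3LYP-D3(BJ)/def2-SVP in the gas phase for the fluoro member, -44.1 kcal/mol, is lower than that for the methyl member, -34.6 kcal/mol.

Now put the two forming bonds of each member on one scale. The mean share of their change in bond order that the two forming bonds have made at the transition state of the fluoro member, 29%, is smaller than that at the transition state of the methyl member, 40%. Does this mean share go along with the barrier in this pair?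

In this pair the lower barrier in electronic energy above the separated molecules at ωB97M-V/def2-TZVP//B3LYP-D3(BJ)/def2-SVP in the gas phase goes with the smaller mean share of their change in bond order that the two forming bonds have made at the transition state.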